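`Oc1no[n:4][c:7]1[C:3](=[O:2])[NH:5][c:1]1c(F)c(F)c(-c2cccc(C(F)(F)F)c2)c(F)c1F`

Start with the rings: your question about turning this amide begins with how they are joined. A five-membered oxadiazole ring carries a hydroxyl group on the carbon beside C7, and C7 bonds to the carbonyl carbon C3. C3 bonds to N5, and N5 bonds to C1 of a tetrafluorinated benzene ring. Directly across from C1, that ring bonds to a second benzene ring, which carries a trifluoromethyl group. Here is the molecule: `Oc1no[n:4][c:7]1[C:3](=[O:2])[NH:5][c:1]1c(F)c(F)c(-c2cccc(C(F)(F)F)c2)c(F)c1F`

The moving part is C3-N5. The step is a turn about the carbon-nitrogen bond in an N-aryl amide. N5 also carries H5, and C3 also carries O2 and the ring atom C7. A neural network potential named OrbMol v2 provided coordinates and energies. A forecaster saw only the drawing and the motion, and reasoned as follows.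

The forecaster took the start for the usual secondary amide, with C1 beside O2 and H5 pointing away, and reasoned that the ring hydroxyl held the carbonyl on that side by donating a hydrogen bond to O2 while H5 kept a weak contact with N4. For the end form the forecaster pictured H5 beside O2 and the heavily fluorinated aryl group pushed toward the heterocycle, with the contact to N4 lost, the aryl ring forced to twist hard and the dipoles poorly aligned, and judged that these penalties added somewhat to the ordinary cost of this form in an anilide. For the barrier the forecaster reasoned that rotation broke the donation of the nitrogen lone pair into the carbonyl. The electron-poor aryl group, in this view, already drew on that lone pair and weakened the partial double bond, while the electron-withdrawing heterocycle pulled the other way and strengthened donation. Losing the contact with N4 added to the cost, and the forecaster judged that these effects roughly offset, leaving a moderate barrier. At the transition state the forecaster pictured C3-N5 becoming essentially a single bond to a pyramidal nitrogen.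

Energies are gas-phase electronic energy, measured from the first minimum, where nothing else is named. The computation gives a 16.7 kcal/mol barrier in electronic energy. The path was traced from a single starting conformer. Once thermal terms enter, the same climb becomes a barrier of 16.6 kcal/mol in free energy at 298 K, low modes treated after Grimme. Turn now to the end of the path. Counted from the start, the final form is 2.6 kcal/mol higher in electronic energy, and the free energy of the step at 298 K comes to 3.0 kcal/mol. The profile also holds 14.1 kcal/mol in electronic energy for the reverse step. Every one of these energies comes from the same calculation. The potential aims to copy ωB97M-V in def2-TZVPD.

What moves? The side of O2 is held by C1 at the outset and by H5 at the finish. The torsion O2-C3-N5-H5 runs from about -170° through 62° at the top to about 5°. The torsion angle O2-C3-N5-C1 reads -70° at the top, against about 0° at the outset and about -175° at the finish. At the top both groups on N5 lean toward O2, one on each face of the carbonyl plane. Now look at the axis itself. C3-N5 moves from 1.36 Å at the outset to 1.43 Å at the top and to 1.35 Å at the finish. At the top the sum of the three bond angles at N5 comes to about 340°; it is 359° at the outset and 360° at the finish. C3-C7 goes from 1.48 Å at the outset to 1.46 Å at the top and to 1.48 Å at the finish. At the outset the twist about C3-C7 (zero when flat) is about 0°, at the top about 0°, at the finish about 5°. N5-C1 turns as well on the way. Only one of the two ways over the top was calculated.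

Now set the forecast beside the calculation. The guess of 16.0 kcal/mol for the barrier in electronic energy turned out 0.7 kcal/mol too low. On end minus start in electronic energy the forecaster named 5.0 kcal/mol, which is 2.4 kcal/mol too high. For the axis at the transition state the guess, 1.43 Å, equals what was computed.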